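Student: How high is the barrier for this step, and what does its transition state look like? `c1cc(-c2c(Cl)c(cc(OC)c2Cl)OC)cc2cnc(nc21)Nc1c(N(C[CH:1]=[CH2:4])C(=O)C=C)[c:7]c(cc1)SC>>c1c2cnc(nc2ccc1-c1c(Cl)c(cc(c1Cl)OC)OC)Nc1c2[c:7](c(cc1)SC)[CH2:4][CH:1]CN2C(C=C)=O`

Tutor: Let us read the drawing together. C7 is the ring carbon with the unpaired electron, and its two ring neighbours carry the methylthio group and the amide nitrogen. That nitrogen also bears the allyl group, whose double bond joins C1 to the terminal carbon C4. C4-C7 is the one bond that forms, and C4-C1 becomes single, which leaves the unpaired electron on C1 in the product.

As drawn, the step is an attack of an aryl radical on an allyl group that closes a six-membered ring.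

The forecaster reasoned that an aryl radical should be very reactive because the unpaired electron would sit in an orbital with high s character. Forming a sigma bond from the radical and a pi bond should release much energy, so the transition state should be early and the barrier small. The forecaster thought the tether would raise the barrier somewhat, since the short chain would have to bend and the amide nitrogen might twist. The forecaster expected the forming C4-C7 bond to remain long, though the ring constraint should pull it in slightly.

The allyl group gives us a reference, with C4-C1 of length 1.32 Å in the path's first minimum. Now the saddle point itself: how long are those two bonds? The calculation finds a C4-C7 length of 2.35 Å in the transition structure and C4-C1 measuring 1.34 Å in the transition state. The guess of 2.30 Å for C4-C7 lay 0.05 Å too short.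

We can turn to the energies. For these, barriers count from the path's first minimum, in gas-phase electronic energy. A neural network potential named OrbMol v2 gave both energies and geometries. The step comes out with a barrier of 3.4 kcal/mol. The blind guess of 8.0 kcal/mol for the barrier lay 4.6 kcal/mol too high. A single initial conformer underlies the barrier.

Where does the step finish? The calculation places it at a -39.7 kcal/mol reaction energy, between the path's two minima. The new ring shows a C4-C7 distance of 1.51 Å at the end of the path and C4-C1 measuring 1.49 Å at the product end of the path. The potential approximates ωB97M-V in def2-TZVPD.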